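`[H]/N=[C:6](\[C:3](N)=N/[H])[CH2:9][CH:2]=O`

What sits on the reacting atoms? C3 carries two nitrogens, an amino group and an imine nitrogen with its hydrogen. Its neighbour C6 carries an imine nitrogen of its own and also holds the methylene carbon C9. C9 in turn is bound to C2, the aldehyde carbon, which bears the oxygen and one hydrogen. The four reacting carbons therefore lie in an open chain, C3, C6, C9, C2, with the carbonyl group at the C2 end. The step as drawn runs `[H]/N=[C:6](\[C:3](N)=N/[H])[CH2:9][CH:2]=O>>N=[C:6]=[CH2:9].[H]/N=[C:3](/N)[CH:2]=O`.

Which bonds have to change? C3-C2 forms, which joins the two ends of the chain. C3-C6 breaks and C9-C2 breaks, so one molecule becomes two. C9-C6 rises to a double bond. One fragment holds C6 and C9 with the nitrogen of C6, and the other holds C3 and C2 with the two nitrogens of C3 and the aldehyde oxygen. At the transition state the reacting atoms form a ring of four atoms.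

What would one expect from these structures alone? The forecaster reasoned that C3 could migrate toward the carbonyl carbon C2. The path was expected to begin with that migration. C3 would bridge to C2 and C3-C6 would loosen first, and only then should C9-C2 break. The forecaster judged that the transition state would sit near the middle because the migrating bond would be part way across while C9-C2 would still be largely intact. The forecaster reasoned that the two bond-breaking events would be staggered, so the path should run in two stages. The forecaster expected a high barrier because the bridging arrangement of four atoms would be costly and the amidine unit would lose its conjugation.

Now the path itself. The level is B3LYP-D3(BJ)/def2-SVP in the gas phase and the energies are given in electronic energy, unless something else is named; a barrier is counted from the minimum at the reactant end of the path. By bond order is meant the Wiberg bond order in the IAO basis. Three bonds tell the course of the step: the new bond C3-C2 and the two breaking bonds C3-C6 and C9-C2. How do they stand on the climb? In the calculation, at 25% of the stretch of the path in which the bonds change the electronic energy at B3LYP-D3(BJ)/def2-SVP in the gas phase is 60.7 kcal/mol above the minimum at the reactant end of the path, with C3-C2 at 2.10 Å (bond order 0.18), C9-C2 at 1.56 Å (0.91), C3-C6 at 1.96 Å (0.59).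

Where is the top of the climb? The transition state lies at 45% of the stretch of the path in which the bonds change. On that position, the blind forecast that the transition state would be central holds: judged by how far the bond changes have come, the transition state is central. And how do the bonds stand against each other at that point? At the transition state, C9-C2 is less advanced than C3-C6, and C3-C2 is further along than C9-C2 at the transition state.

How high is that saddle point? The climb to it amounts to a barrier of 77.7 kcal/mol in electronic energy above the minimum at the reactant end of the path at B3LYP-D3(BJ)/def2-SVP in the gas phase. Beside this stands a barrier of 79.9 kcal/mol in electronic energy above the minimum at the reactant end of the path at ωB97M-V/def2-TZVP//B3LYP-D3(BJ)/def2-SVP in the gas phase. The blind forecast of 52.0 kcal/mol for the barrier in electronic energy above the minimum at the reactant end of the path at B3LYP-D3(BJ)/def2-SVP in the gas phase came out 25.7 kcal/mol too low.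

Do the bonds go together or one after the other? C3-C6 is half changed at 31% of the stretch of the path in which the bonds change. C9-C2 is half changed at 68% of that stretch. Along the path C3-C2 changes before C9-C2. For the two breaking bonds, the blind forecast that C3-C6 would change before C9-C2 along the path holds: along the path C9-C2 lags behind C3-C6.

How many stages does the path have, then? The forecast that the path would run in two stages does not hold: the path runs in one stage.

What is left to watch is the bond C9-C2. On the descent, at 98% of the stretch of the path in which the bonds change the electronic energy at B3LYP-D3(BJ)/def2-SVP in the gas phase is 34.7 kcal/mol above the minimum at the reactant end of the path, with C3-C2 at 1.53 Å (bond order 0.93), C9-C2 at 2.29 Å (0.15), C3-C6 at 2.71 Å (0.01). At 98% of that stretch the path is not yet at its end: the energy there lies 13.0 kcal/mol above the minimum at the product end of the path. The calculation gives a reaction energy of 21.7 kcal/mol in electronic energy between the minima at the two ends of the path at B3LYP-D3(BJ)/def2-SVP in the gas phase.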